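Faced with `CCC/[CH:9]=[CH:8]/C.C[C:10](=[O:3])[O:1][OH:5]>>CCC[C@H:9]1[C@H:8](C)[O:5]1.C[C:10]([OH:3])=[O:1]`, the forecaster reasoned that the methyl group on C8 and the propyl group on C9 should both push electron density into the double bond. The step drawn here, read from left to right, is an epoxidation of an alkene by a peracid (the Prilezhaev reaction). Partner A is `C/[CH:8]=[CH:9]/CCC`, which bears C8 and C9, and partner B is `C[C:10](=[O:3])[O:1][OH:5]`, which bears O1, H5, O3, O5 and C10. In partner B, the oxygen O5 carries H5 and is joined to O1, O1 is joined to C10, and O3 stands double-bonded to C10. Read from the drawing, three bonds form and two break: C8-O5, C9-O5 and H5-O3 form, while O5-H5 and O5-O1 break. In the same step, C8-C9 drops to a single bond, C10-O3 drops to a single bond and O1-C10 rises to a double bond. One product holds a three-membered ring, and the other is a carboxylic acid with the former H5 on O3.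

The forecaster concluded that the double bond should thus be a better nucleophile toward the electrophilic oxygen than an unsubstituted or monosubstituted alkene. Relative to a bare double bond, the barrier should be lowered by this alkyl substitution. The need to stretch O5-O1 and to begin the shift of H5 was thought to keep the barrier from being very small. The forecaster inferred one figure for the barrier from these two opposing effects.

The forecaster judged the two substituents similar in size and donating ability. A nearly symmetric saddle point should result from that likeness. The forecaster assumed that the two forming bonds should differ in length by a slight margin. It reasoned that C8-O5 should be the shorter of the pair.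

The forecaster pictured the new carbon-oxygen bonds as still long at the saddle point. O5-O1 should be partly stretched at that point, and the transfer of H5 should be lagging. The forecaster concluded that the transition state should resemble the reactants and lie early.

With the structures read, the height of the climb is the next matter. Energies are given in electronic energy at ωB97M-V/def2-TZVP//B3LYP-D3(BJ)/def2-SVP in the gas phase and a barrier is counted from the separated molecules, unless something else is named. The climb to the saddle point comes out as a barrier of 20.7 kcal/mol above the separated molecules, in electronic energy at ωB97M-V/def2-TZVP//B3LYP-D3(BJ)/def2-SVP in the gas phase. The blind forecast of 15.0 kcal/mol for the barrier in electronic energy above the separated molecules at ωB97M-V/def2-TZVP//B3LYP-D3(BJ)/def2-SVP in the gas phase turned out 5.7 kcal/mol too low. For the step as a whole the calculation has a reaction energy that comes to -52.0 kcal/mol between the separate, relaxed molecules of the two sides, in electronic energy at ωB97M-V/def2-TZVP//B3LYP-D3(BJ)/def2-SVP in the gas phase.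

The geometry of the saddle point comes into view one bond at a time. The optimised structure has C8-O5 at 2.08 Å at the transition state, against C8-O5 at 1.44 Å at the product end of the path. The blind forecast of 2.03 Å for C8-O5 at the transition state turned out 0.05 Å too short, which counts as a hit. On the other alkene carbon the computed path has C9-O5 at 2.12 Å, against C9-O5 at 1.45 Å at the product end of the path. The blind forecast of 2.07 Å for C9-O5 at the transition state turned out 0.05 Å too short, which counts as a hit. C8-O5 at the transition state, 2.08 Å, is shorter than C9-O5, 2.12 Å.

Partner B has its own pair of bonds to follow. Its peroxide link starts with O5-O1 at 1.43 Å at the reactant end of the path and reaches O5-O1 at 1.83 Å at the transition state. For the hydrogen, the same two points of the path give O5-H5 at 0.99 Å at the reactant end of the path and O5-H5 at 1.01 Å at the transition state. O5-H5 at the transition state, 1.01 Å, is shorter than H5-O3, 1.63 Å. The acid on the product side has H5-O3 at 1.00 Å at the product end of the path.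

The frontier orbitals of the two molecules stand at the HOMO of partner A at -6.6 eV at B3LYP-D3(BJ)/def2-SVP and the LUMO of partner B at -0.4 eV at B3LYP-D3(BJ)/def2-SVP. The gap from the HOMO of partner A to the LUMO of partner B at B3LYP-D3(BJ)/def2-SVP, 6.2 eV, is smaller than the gap from the HOMO of partner B to the LUMO of partner A at B3LYP-D3(BJ)/def2-SVP, 8.4 eV.

Charge and bonding at the saddle point need a convention of their own: bond orders are Wiberg bond orders in the IAO basis and charges are IAO charges, at B3LYP-D3(BJ)/def2-SVP. Partner A has given up 0.34 e of charge at the transition state, and partner B has taken up 0.34 e of charge at the transition state. Within partner B, O1 carries a charge of -0.16 e on O1 at the reactant end of the path and then a charge of -0.34 e on O1 at the transition state.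

The bonds between the two molecules come next. The bond order of C8-O5 at the transition state, 0.29, and that of C9-O5, 0.27, are about the same. On the side of the peroxide link, the bond order of O5-O1 at the transition state, 0.52, is smaller than that of O5-H5, 0.71. Among the bonds whose drawn multiplicity changes, the optimised structure has C8-C9 with a bond order of 1.51 at the transition state, O1-C10 with a bond order of 1.32 and C10-O3 with a bond order of 1.58.

The remaining question is how far each bond has travelled. C8-O5 has covered 31% of the way to its product bond order, and C9-O5 has covered 30% of the way to its product bond order. O5-O1 has covered 46% of the way to its product bond order. H5-O3 has covered 15% of the way to its product bond order, while O5-H5 has covered 10% of the way to its product bond order. On average the several forming and breaking bonds stand at 27% of their change in bond order, with a synchronicity of 0.74 at the transition state. The blind forecast that the transition state would be early holds: the saddle point is early.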